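The reaction `CC(C)[c:9]1[cH:4][c:5](N)[n:8][nH:2]1>>CC(C)[C:9]12[N:8]([C:5](N)=[CH:4]1)[NH:2]2` forms one new bond as drawn, C9-N8, and breaks none. In the reactant `CC(C)[c:9]1[cH:4][c:5](N)[n:8][nH:2]1` a five-membered ring holds C9, C4, C5, N8 and N2 in that sequence, with N2 joined back to C9. C9 carries the isopropyl group, C5 carries the amino group, and N2 carries a hydrogen. In the product `CC(C)[C:9]12[CH:4]=[C:5](N)[N:8]1[NH:2]2` the atoms C9 and N8 are linked across that ring. Two rings stand where one stood: a three-membered ring of C9, N8 and N2, and a four-membered ring of C9, C4, C5 and N8. The drawing of the product places a double bond at C5-C4 and leaves single bonds around C9. Four further bonds of the old ring change in bond order, where by bond order is meant the Wiberg bond order in the IAO basis, at B3LYP-D3(BJ)/def2-SVP; these are C9-C4, N2-C9, C5-C4 and C5-N8. At the saddle point the reacting atoms C9 and N8 form a ring of three atoms with the bridging nitrogen. Which other reactions change the same bonds, and what can their barriers say about this one before its own path is examined?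

What makes these reactions one class: C9-N8 forms, and C9-C4 and N2-C9 and C5-C4 and C5-N8 change their bond order; one reactant molecule; the RGD1 data set, computed anew at B3LYP-D3(BJ)/def2-SVP. Nothing else is shared by rule. The numbers of the class are counted over the 43 reactions of this class from the RGD1 data set that we have computed anew, each with a path of our own that joins its two ends.

A class is useful as a source of estimates only if its own record of estimating is stated. The convention for the energies comes at this point: what follows is electronic energy at ωB97M-V/def2-TZVP on geometries from B3LYP-D3(BJ)/def2-SVP in the gas phase wherever nothing else is named, with each barrier counted from the minimum at the reactant end of the path. How close does the median of the other members come when it is used as a prediction? The test over the members yields a mean absolute error of 6.6 kcal/mol for the card's own estimate of the barrier in electronic energy (the median of the other members), each member left out in turn.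

Where does the class itself lie? Its anchor is a median barrier of the class of 95.5 kcal/mol in electronic energy above the minimum at the reactant end of the path. The spread around that anchor is marked at one end by a 10th-percentile barrier of the class of 81.3 kcal/mol and at the other by a 90th-percentile barrier of the class of 104.3 kcal/mol. The members end at a median reaction energy of the class of 72.7 kcal/mol in electronic energy.

What does this give for the pyrazole at hand? For the present case, the class card's estimate of 95.5 kcal/mol for the barrier in electronic energy above the minimum at the reactant end of the path at ωB97M-V/def2-TZVP//B3LYP-D3(BJ)/def2-SVP in the gas phase, made without this reaction, came out 1.6 kcal/mol too high. That figure is a transfer from other reactions and says nothing computed about this molecule. The path of this reaction itself has a barrier of 93.9 kcal/mol in electronic energy above the minimum at the reactant end of the path at ωB97M-V/def2-TZVP//B3LYP-D3(BJ)/def2-SVP in the gas phase. Between its ends the calculation finds a reaction energy of 73.0 kcal/mol in electronic energy between the minima at the two ends of the path at ωB97M-V/def2-TZVP//B3LYP-D3(BJ)/def2-SVP in the gas phase. As for the place of the saddle point along the path, this is a central transition state.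

The last question is one of geometry: how far apart are C9 and N8 when the top of the path is reached? The class offers a median C9-N8 length of 1.88 Å at the transition states of the class and a 90th-percentile C9-N8 length of 1.91 Å. Carried over to this reaction, the class card's estimate of 1.88 Å for C9-N8 at the transition state, made without this reaction, came out exactly right. The optimised saddle point of this reaction has C9-N8 measuring 1.88 Å at the transition state.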